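How high is the barrier when the aryl group on palladium meets the alkene held beside it? Here is the step: `[Pd+:2]<-1<-2([c:5]3cc4c(c(Cn5c(C)cc(n5)C(=O)O)c3)nc(s4)N(C)C)(<-[CH2:6]=[CH:4]2C(=O)OC)<-[P:3](C)(C)CC[P:1]1(C)C>>[Pd+:2]<-1<-2<-3(<-[P:1](C)(CC[P:3]1(C)C)C)[C@@H:4](C(OC)=O)[CH2:6][c:5]13[cH]2c(c2nc(sc2c1)N(C)C)Cn1nc(cc1C)C(O)=O`. The step is the shift of an aryl carbon from cationic palladium to a bound alkene. In the drawing C5-C6 forms while Pd2-C6 breaks and Pd2-C5 loosens. The origin of the structures and energies is OrbMol v2 (a neural network potential). At the start Pd2 bears bis(dimethylphosphino)ethane. The whole is a singly charged cation, computed without a counterion. The aryl carbon C5 belongs to a benzothiazole with a dimethylamino group on its thiazole ring and, on its benzene ring, a methylene arm to a pyrazole bearing a methyl group and a carboxylic acid, while the alkene C4-C6 carries a methyl ester on C4. At the start C5 stands across Pd2 from P3, at the end C4 from P1; rearranged forms were left out. The alkene starts near the plane of the other ligands, so no turn from an upright form is in the barrier.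

The forecaster saw the drawing, the kind of step, the method and a note on the starting form, but no number. The forecaster took the chelating phosphine, with its methyl groups, for a strong, compact donor that added little push yet held the cation rigidly. The phosphorus across from the aryl carbon was judged to weaken that bond only moderately, and the other phosphorus to loosen the alkene. The aryl carbon was taken to attack the unsubstituted end C6 while the metal moved onto C4, the ester making C6 electrophilic and the electron-rich ring, with its dimethylamino donor, migrating readily. The forecaster reasoned that with no groups beside C5 the aryl could tilt without a clash, and that the remote pyrazole arm would stay a spectator. The forecaster settled on a moderate barrier, in keeping with aryl insertions at cationic palladium. It judged that a new carbon-carbon sigma bond in place of the alkene pi bond made the end clearly downhill, though the weakly held ipso carbon only partly filled the vacant site. The saddle point was pictured as early-to-middle, with the ipso carbon still firmly on the metal.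

Now the calculation. C5-C6 moves from 2.64 Å through 2.10 Å at the transition state to 1.52 Å, and the forecast of 2.05 Å for C5-C6 in the transition structure turned out 0.05 Å too short. Pd2-C5 is 2.07 Å before the step and 2.12 Å in the transition state, and for Pd2-C5 at the transition state the guess came to 2.13 Å, 0.01 Å too long. Before the step Pd2-C6 is 2.32 Å, at the saddle point 2.32 Å, after the step 2.75 Å. C4-C6 is 1.36 Å before the step, 1.42 Å in the transition state and 1.53 Å after the step. Pd2-C4 moves from 2.14 Å in the transition state to 2.09 Å after the step. Pd2-P3 stands at 2.30 Å at the saddle, against 2.36 Å before the step and 2.24 Å after the step. At the transition state Pd2-P1 reads 2.29 Å; it is 2.27 Å before the step and 2.36 Å after the step. The ring that moved stays on Pd2 at the end, side-on through C5 and its neighbour. OrbMol v2 approximates ωB97M-V/def2-TZVPD, and a small network trained at that level on similar steps corrected the electronic energies. The energies come next. Gas-phase electronic energy is meant, counted from the first minimum. The step passes over a 4.2 kcal/mol barrier. The barrier comes from one initial conformer. The forecast of 15.5 kcal/mol for the barrier came out 11.3 kcal/mol too high. The step ends 27.3 kcal/mol below its start, and on the end minus the start the forecaster said -14.0 kcal/mol, which is 13.3 kcal/mol too high.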